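`C[c:1]1[n:2][cH:7][c:8](C)[nH:6]1>>[H]/[N:6]=[C:8](\C)[CH:7]1[N:2]=[C:1]1C` Which carbon atom of the imidazole ring, if any, is more positive at the transition state than at either end of the path? The reactant `C[c:1]1[n:2][cH:7][c:8](C)[nH:6]1` is a five-membered ring with two nitrogen atoms and two methyl groups; the product `[H]/[N:6]=[C:8](\C)[CH:7]1[N:2]=[C:1]1C` is a three-membered ring with one nitrogen atom that bears an imine side chain. As drawn, C1-C7 forms and N6-C1 breaks.

Reactant end of the path, transition state, product end: in that order, the labelled atoms' IAO charges, at B3LYP-D3(BJ)/def2-SVP, in e: C7 -0.10, -0.18, -0.09; C8 0.04, 0.14, 0.18; N6 -0.24, -0.53, -0.45; C1 0.19, 0.32, 0.20; N2 -0.34, -0.24, -0.26. C1 is the methyl-bearing ring carbon that stands between the two nitrogen atoms of the reactant, and at the transition state C1 is more positive than at the reactant end of the path, by 0.13 e, and than at the product end, by 0.12 e. N6 is the ring nitrogen that bears hydrogen and becomes the imine nitrogen of the side chain; among the labelled atoms N6 has become more negative by 0.29 e on the way to the transition state, more than any other. Signs left aside, there is more charge on the labelled atoms at the transition state than at the reactant end of the path or at the product end.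

Again reactant end, transition state, product end of the path: the Wiberg orders (IAO basis, at B3LYP-D3(BJ)/def2-SVP) of the bonds that change: C1-C7 0.02, 0.40, 0.95; N6-C1 1.21, 0.29, 0.02; C8-C7 1.56, 1.36, 1.00; C7-N2 1.28, 0.86, 0.89; N6-C8 1.18, 1.52, 1.90; C1-N2 1.55, 2.02, 1.90. The bond N6-C1 joins the nitrogen that bears hydrogen to the carbon between the two nitrogen atoms, while C1-C7 joins two ring carbons that have the nitrogen N2 between them in the reactant, and of the bonds that form or break, N6-C1, which breaks, has come furthest at the transition state, 77% of its change in bond order, and C1-C7, which forms, least, 40%. Added up over the changing bonds that end at one atom, the Wiberg orders at the reactant end of the path, at the transition state and at the product end come to: C1 (C1-C7, N6-C1 and C1-N2): 2.78, 2.71, 2.87, at the transition state neither lowest nor highest by as much as 0.10; N6 (N6-C1 and N6-C8): 2.39, 1.81, 1.92, lowest at the transition state. Where a labelled carbon or hydrogen atom with two or more changing bonds is more positive at the transition state than at either end of the path, the sum of these bonds' orders is lowest at the transition state, by 0.10 or more against both ends, in 84 of every 100 such atoms in the steps computed for this set as this one was, neither lowest nor highest by that much in 15, and highest in 1; C1 belongs to the 15 in which it is neither. For this passage from the five-membered ring to the three-membered ring with its imine group, the calculation gives a barrier of 99.3 kcal/mol in electronic energy above the minimum at the reactant end of the path at ωB97M-V/def2-TZVP//B3LYP-D3(BJ)/def2-SVP in the gas phase.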